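At the reactant end of the path, every bond stands as drawn on the left of this scheme: `Fc1c(F)c(F)c(/[CH:7]=[CH:5]\[CH2:3][O:6][C:9](C(F)(F)F)=[NH:1])c(F)c1F>>Fc1c(F)c(F)c([C@H:7]([NH:1][C:9](C(F)(F)F)=[O:6])[CH:5]=[CH2:3])c(F)c1F`. The step drawn here, read from left to right, is a [3,3]-sigmatropic rearrangement of an allylic imidate to an amide (the Overman type). The left side carries a trifluoromethyl group on C9, and C9 is joined to N1 by a double bond and to O6 by a single bond. O6 is bonded to the methylene carbon C3, C3 is bonded to C5, and C5 is joined by a double bond to C7, which bears the pentafluorophenyl ring. Counted along this chain, N1, C9, O6, C3, C5 and C7 make six atoms, so a bond between the two terminal atoms of the chain closes a ring of six. On the right side, N1-C7 is the new bond and O6-C3 is lost. The right side also shows that C9-O6 rises to a double bond, N1-C9 drops to a single bond, C3-C5 rises to a double bond and C5-C7 drops to a single bond. C9 keeps N1 and O6 as neighbours, and its double bond moves from N1 to O6. C5 likewise keeps C3 and C7, and its double bond moves from C7 to C3. The trifluoromethyl group stays on C9 and the pentafluorophenyl ring stays on C7, where N1 now sits as the nitrogen of an amide; C3 ends as the methylene end of a vinyl group.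

The numbers below come with two conventions. Read every energy as electronic energy at B3LYP-D3(BJ)/def2-SVP in the gas phase unless the sentence names something else, and every barrier as measured from the minimum at the reactant end of the path. Bond orders are Wiberg bond orders in the IAO basis.

The bonds to read along the path are N1-C7 and O6-C3. 25% into the stretch of the path in which the bonds change, the electronic energy at B3LYP-D3(BJ)/def2-SVP in the gas phase stands at 30.1 kcal/mol above the minimum at the reactant end of the path; N1-C7 is 2.35 Å long (bond order 0.12), O6-C3 is 1.81 Å long (0.58). Where does the transition state lie? 44% of the stretch of the path in which the bonds change lies before the transition state. How high does the saddle point stand? The calculation gives a barrier of 33.9 kcal/mol at B3LYP-D3(BJ)/def2-SVP in the gas phase, in electronic energy, above the minimum at the reactant end of the path. Beside it stands a barrier of 40.0 kcal/mol at ωB97M-V/def2-TZVP//B3LYP-D3(BJ)/def2-SVP in the gas phase, in electronic energy, above the minimum at the reactant end of the path. How far have N1-C7 and O6-C3 changed at the saddle point? The two forming and breaking bonds have made 47% of their change in bond order at the transition state, on average: by that measure (under 40% early, over 60% late) it is central; where it lies on the way, in per cent of the stretch, is another measure. Along the path the bonds change in one stage.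

What do N1-C7 and O6-C3 look like at the close of the stretch in which they change? 100% into the stretch of the path in which the bonds change, the electronic energy at B3LYP-D3(BJ)/def2-SVP in the gas phase stands at 11.2 kcal/mol above the minimum at the reactant end of the path; N1-C7 is 1.54 Å long (bond order 0.90), O6-C3 is 2.46 Å long (0.03). The point at 100% of that stretch is not the path's end: its energy stands 23.9 kcal/mol above the minimum at the product end of the path. The step has a -12.7 kcal/mol reaction energy at B3LYP-D3(BJ)/def2-SVP in the gas phase, in electronic energy, between the minima at the two ends of the path.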